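What does the step `COC(OC)[C:3](=[CH2:8])[CH-:1][N+:4]#[C:6]C>>COC(OC)[C:3]1=[CH:1][N:4]=[C:6](C)[CH2:8]1` do to its atoms and bonds, and what margin belongs on a further step of its class? On the left, C6 carries a methyl group, C8 is a methylene end, and C3, its neighbour, carries a carbon with one hydrogen and two methoxy groups. As drawn, from left to right, this step is a 1,5-electrocyclisation of a C-vinyl nitrile ylide. The reactant is an open chain: C8 is double-bonded to C3, C3 is singly bonded to C1, C1 carries one hydrogen and the formal negative charge, and N4 carries the formal positive charge and is triple-bonded to C6. The product is a neutral five-membered ring of four carbons and one nitrogen. The one new bond is C6-C8, a carbon-carbon single bond that joins C6 to the methylene end. No bond is gone as drawn. C3-C8 drops to a single bond, which makes C8 a ring methylene. C1-C3 rises to a double bond. C6-N4 changes from a triple bond to a double bond, and C6 is then bonded to N4, C8 and the methyl carbon. The product side bears neither of the two formal charges.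

The geometries come from B3LYP-D3(BJ)/def2-SVP and stay the same at both levels; all energies are electronic energies in the gas phase; reaction energies are differences between the reactant and the product, each at its lowest located minimum. At B3LYP-D3(BJ)/def2-SVP this step's reaction energy is -41.1 kcal/mol; at B3LYP-D3(BJ)/def2-TZVP it is -40.5 kcal/mol, a shift of +0.6 kcal/mol. Among the 99 steps counted for this class, the same change of level shifts the reaction energy by +1.2 kcal/mol in the median, by +0.6 kcal/mol to +1.9 kcal/mol in eight of ten; among those counted, this step lies at the lower end of that span. With a further step of this class in hand, add 1.2 kcal/mol to the value at B3LYP-D3(BJ)/def2-SVP, and the result estimates its reaction energy at B3LYP-D3(BJ)/def2-TZVP, usually to within 0.7 kcal/mol (how far the span above reaches from its median); what the margin covers is the shift's spread among the counted steps, not the error of either level. Applied to this step, the rule turns -41.1 kcal/mol into -39.9 kcal/mol (plus 1.2 kcal/mol), where B3LYP-D3(BJ)/def2-TZVP gives -40.5 kcal/mol, 0.6 kcal/mol away, inside the margin.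

How often such an estimate holds was counted on some computed cases of the class; for further cases it may hold less often.

B3LYP-D3(BJ)/def2-TZVP puts this step's reaction energy too high: on the same geometries ωB97M-V/def2-TZVP gives -50.1 kcal/mol.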